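Starting from `CC(=O)N(C)[C:3]1=[C:7](C)[O:8][C:4](=[O:1])[C:6]1=[O:9]>>CC(=O)N(C)[C:3]([C:7](C)=[O:8])=[C:6]=[O:9].[C-:4]#[O+:1]`, the two bonds to break are O8-C4 and C4-C6. The step drawn here, read from left to right, is a loss of carbon monoxide from a furan-2,3-dione to an alpha-oxoketene.

The left side is one molecule, a five-membered ring holding one oxygen. In that ring, C3 and C7 share the carbon-carbon double bond, O8 is the ring oxygen, and C4 and C6 are neighbouring carbonyl carbons, with O1 on C4 and O9 on C6. C3 carries a nitrogen, and that nitrogen also bears a methyl group and an acetyl group. C7 carries a methyl group.

The right side is two molecules. One is carbon monoxide, made of C4 and O1; C4-O1 is drawn double on the left and triple on the right. The other is an open chain with C3 at its centre, holding the nitrogen, C6 and C7. C3 and C6 with O9 make up the ketene unit, and C7 with O8 and its methyl group is now a methyl ketone. No pair of atoms that stood apart on the left is joined on the right. The new bonding lies in the bond orders as drawn: C6-C3 rises to a double bond, O8-C7 rises to a double bond, and C3-C7 drops to a single bond.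

Each reaction energy is taken between the separate, relaxed molecules of the two sides; only the level of the energy changes: the geometries are those of B3LYP-D3(BJ)/def2-SVP; all energies are electronic energies in the gas phase. The reaction energy of this step is 24.6 kcal/mol at B3LYP-D3(BJ)/def2-SVP, 17.7 kcal/mol at B3LYP-D3(BJ)/def2-TZVP, a shift of -6.9 kcal/mol. Among the 350 steps counted for this class, the same change of level shifts the reaction energy by -6.6 kcal/mol in the median, by -7.7 kcal/mol to -6.1 kcal/mol in eight of ten; this step is among those counted and lies inside that span. As to a further step of the class, the class's rule gives its reaction energy at B3LYP-D3(BJ)/def2-TZVP as the one at B3LYP-D3(BJ)/def2-SVP less 6.6 kcal/mol; the margin is 1.1 kcal/mol, that span's farthest reach from its median; it is the shift's spread that the margin measures: how near either level comes to the true value is another matter. Applied to this step, the rule turns 24.6 kcal/mol into 18.0 kcal/mol (less 6.6 kcal/mol); the value computed at B3LYP-D3(BJ)/def2-TZVP is 17.7 kcal/mol, 0.3 kcal/mol away, inside the margin.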